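Bonds to make and break in `COc1cc[c:5]([O:7]/[C:2](C(F)(F)F)=[N:1]/C)cc1>>COc1cc[c:5]([N:1](C)[C:2](C(F)(F)F)=[O:7])cc1`: C5-N1 forms, C5-O7 breaks. As drawn, from left to right, this step is a Chapman rearrangement.

One molecule on the left, one on the right, the same atoms on both sides, and neither side carries a formal charge. Start with the left side. The ring is a six-membered benzene ring with two substituents opposite each other: a methoxy group and an oxygen atom. The ring carbon bearing that oxygen is C5, and the oxygen is O7. O7 has two single bonds, one to C5 and one to C2, which makes it the bridge between the ring and the rest of the molecule. C2 has three neighbours: O7, the carbon of a trifluoromethyl group, and N1, joined by a double bond. N1 has two neighbours, C2 and its methyl group. The drawn double bond places that methyl group trans to O7. This left side is an aryl imidate.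

Read along the reacting atoms and there is an open chain of four: C5, O7, C2, N1. The new bond joins the two ends of that chain. Two further bonds change order: O7-C2 rises to a double bond, and C2-N1 drops to a single bond.

The product is an amide. N1 now bears three carbon neighbours: C5 of the ring, C2 and the methyl group. C2 now bears O7 as a carbonyl oxygen, and O7 has C2 as its one neighbour. The methoxy group and the trifluoromethyl group stand outside the list of changing bonds.

In this class one molecule passes through the saddle point; level, geometries and harmonic frequencies: B3LYP-D3(BJ)/def2-SVP; an ideal gas, 298.15 K, 1 atm; barriers count from the reactant at its lowest located minimum. A Gibbs free energy of activation adds to the electronic barrier the changes in zero-point energy, thermal enthalpy and, times minus the temperature, entropy. A correction of -1.1 kcal/mol leads from 45.8 kcal/mol in electronic energy to 44.7 kcal/mol in free energy. Over 127 counted reactions of the class: a median of -1.0 kcal/mol, -1.7 kcal/mol to -0.5 kcal/mol for four in five; here it lies inside that range. Among these reactions a correction of -1.0 kcal/mol brought the electronic barrier to the one in free energy, within a margin of 0.7 kcal/mol, in at least four cases in five. Here: 44.8 kcal/mol with the median correction, 44.7 kcal/mol by the calculation: 0.1 kcal/mol apart, inside the margin.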